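`CC[CH:3]=[O+:1][BH-:6](C)C`

A: Look at the groups. C3 carries an ethyl group and one hydrogen and is double-bonded to O1, which bears the formal plus charge. B6, also bonded to O1, carries two methyl groups and H6, and it bears the formal minus charge.

B: And the change as drawn?

A: Written out, the step runs `CC[CH:3]=[O+:1][BH-:6](C)C>>CC[CH2:3][O:1][B:6](C)C`. H6 moves from B6 to C3: H6-C3 forms, B6-H6 breaks, and C3-O1 drops to a single bond. The formal charges on O1 and B6 are gone in the product.

The step drawn here, read from left to right, is a hydride shift from boron to carbon in the Lewis adduct of a borane and a carbonyl compound.

B: What would one expect from the structures alone?

A: The forecaster reasoned that H6 would have a short way to travel, with B6 already bound to O1. The forecaster thought that coordination at O1 would make C3 strongly electrophilic. Trading a weak bond to boron for a strong bond to carbon should release much energy, and the forecaster reasoned that the shift would be facile. The tight cyclic arrangement should add some cost to the barrier.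

B: And the geometry at the saddle point?

A: For what comes next, bond orders are Wiberg bond orders in the IAO basis and charges are IAO charges, at B3LYP-D3(BJ)/def2-SVP. The forecaster expected B6-H6 to be stretched only moderately and H6-C3 to remain long. The breaking bond should have moved further than the forming one in bond order.

B: Now the calculation. How long are the two bonds?

A: The optimised saddle point has H6-C3 at 1.94 Å and B6-H6 at 1.26 Å at the transition state.

B: And at the ends of the path?

A: The reactant end has B6-H6 at 1.23 Å at the reactant end of the path, and the product end has H6-C3 at 1.11 Å at the product end of the path. For the forming bond, the blind forecast of 1.50 Å for H6-C3 at the transition state was 0.44 Å too short. The forecast of 1.35 Å for B6-H6 was 0.09 Å too long, which counts as a hit.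

B: How far has each bond come in order?

A: H6-C3 has made 10% of its change in bond order, and B6-H6 has made 15% of its change in bond order. On average the two forming and breaking bonds stand at 12% of their change in bond order. Around O1 the structure has a bond order of 1.53 for C3-O1 and a bond order of 0.40 for B6-O1. The blind forecast that B6-H6 would be further along than H6-C3 at the transition state stays open: the calculation does not settle it. This is an early transition state, and the path has a single stage.

B: What moves in the mode that crosses the saddle?

A: The saddle point has a single imaginary frequency of 285i cm-1. H6-C3 makes up 98% of the stretching of the two forming and breaking bonds in the imaginary mode, and B6-H6 makes up 2% of the stretching of the two forming and breaking bonds in the imaginary mode.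

B: How high is the climb?

A: For the energies, energies are given in electronic energy at ωB97M-V/def2-TZVP//B3LYP-D3(BJ)/def2-SVP in the gas phase, unless something else is named, and a barrier is counted from the reactant at its lowest located minimum. The calculation gives a barrier in electronic energy above the reactant at its lowest located minimum at ωB97M-V/def2-TZVP//B3LYP-D3(BJ)/def2-SVP in the gas phase that comes to 11.6 kcal/mol. The blind forecast of 8.0 kcal/mol for the barrier in electronic energy above the reactant at its lowest located minimum at ωB97M-V/def2-TZVP//B3LYP-D3(BJ)/def2-SVP in the gas phase was 3.6 kcal/mol too low.

B: And where does the step end?

A: The step ends with a -44.5 kcal/mol reaction energy in electronic energy between the separate, relaxed molecules of the two sides at ωB97M-V/def2-TZVP//B3LYP-D3(BJ)/def2-SVP in the gas phase.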